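`[CH3:4][OH:9].COC[C:5](c1ccc(F)cc1)=[O:1]>>[CH2:4]=[O:9].COC[C@H:5](c1ccc(F)cc1)[OH:1]`

`[CH3:4][OH:9].COC[C:5](c1ccc(C(F)(F)F)cc1)=[O:1]>>[CH2:4]=[O:9].COC[C@@H:5](c1ccc(C(F)(F)F)cc1)[OH:1]`

Each of the two reactions drawn here, read from left to right, is an uncatalysed transfer of two hydrogens from an alcohol to a carbonyl group.

Both reactions start from methanol, in which C4 carries H4 and two further hydrogens, and O9 carries H9. The second molecule in each is a ketone: the carbonyl carbon C5, double-bonded to O1, bears a methoxymethyl group and a benzene ring. Two bonds form and two break, and they are the same four in both reactions. H4 passes from carbon to carbon, so the H4-C5 bond forms and the H4-C4 bond breaks. H9 passes from oxygen to oxygen, so the H9-O1 bond forms and the O9-H9 bond breaks. C4-O9 rises to a double bond, and C5-O1 drops to a single bond. Methanol thus becomes formaldehyde, and the ketone becomes a secondary alcohol in which C5 carries the former H4, the oxygen O1 with the former H9, the methoxymethyl group and the ring. C5 is a stereocentre in that product. The one change lies on the ring. In the 4-fluorophenyl member, the ring carbon opposite the point of attachment to C5 bears a fluorine atom; in the 4-(trifluoromethyl)phenyl member, that ring carbon bears a trifluoromethyl group. The ring is bonded directly to C5, an atom that gains a bond, and the changed group stands further off, on a ring carbon four bonds from C5.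

All barriers here come from one level, B3LYP-D3(BJ)/def2-SVP, in the gas phase; either member's barrier starts from the separated molecules; no lower barrier is named where the two lie within 1.0 kcal/mol; each structure is optimised at B3LYP-D3(BJ)/def2-SVP, and the harmonic frequencies are computed on it at the same level; 298.15 K and 1 atm, ideal gas, are the conditions of the free energies; at the saddle point the two molecules move as one: of two molecules' translation and rotation only one molecule's is left, and the free energy counts that loss where the electronic energy does not. For the 4-fluorophenyl member the barrier in electronic energy is 22.9 kcal/mol, for the 4-(trifluoromethyl)phenyl member it is 23.6 kcal/mol; the gap, 0.7 kcal/mol, is too close to call. The 4-fluorophenyl member comes to a barrier of 31.4 kcal/mol in free energy, the 4-(trifluoromethyl)phenyl member to one of 32.7 kcal/mol: the 4-fluorophenyl member has the lower barrier, by 1.3 kcal/mol. Going from electronic energy to free energy, the barrier of the 4-fluorophenyl member moves by +8.5 kcal/mol, that of the 4-(trifluoromethyl)phenyl member by +9.1 kcal/mol; taken as the 4-(trifluoromethyl)phenyl member's barrier less the 4-fluorophenyl member's, the gap is +0.7 kcal/mol in electronic energy and +1.3 kcal/mol in free energy, a move of 0.6 kcal/mol. Taking the counted pairs of the class together, 250 pairs of 226 reactions, a barrier's move has a median size of 9.8 kcal/mol, a gap's move one of 0.5 kcal/mol, and eight of ten gaps move by no more than 0.9 kcal/mol; 136 of the pairs have a gap that is called in electronic energy: in free energy the order is kept in 110 of these, turned round in none and too close to call in 26; the count takes in this pair too. When a further pair of the class is taken up, the gap in free energy is estimated as the gap in electronic energy, plus or minus 0.9 kcal/mol in eight cases of ten; a barrier by itself moves by 9.8 kcal/mol in the median, at least twice as far as a gap (0.5 kcal/mol); how true the harmonic treatment is lies outside these numbers. This pair's gap moves by 0.6 kcal/mol, within the allowance of 0.9 kcal/mol; the order of the two is too close to call in electronic energy and called in free energy, with the 4-fluorophenyl member the lower.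

How often such an estimate holds was counted on some computed cases of the class; for further cases it may hold less often.

Outside that comparison, on the same geometries, the more reliable ωB97M-V/def2-TZVP gives electronic barriers of 31.7 kcal/mol for the 4-fluorophenyl member and 32.2 kcal/mol for the 4-(trifluoromethyl)phenyl member.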